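Begin with the frontier orbitals of the two molecules in this step: `COC(=O)[C:8]#[N+:4][N-:5]C.C1COC([C:6]#[N:1])O1>>COC(=O)[c:8]1[n:4][n:5](C)[c:6](C2OCCO2)[n:1]1`. As drawn, from left to right, this step is a 1,3-dipolar cycloaddition of a nitrile imine to a nitrile. Partner A is `C[N-:5][N+:4]#[C:8]C(=O)OC`, which bears N4, N5 and C8, and partner B is `[N:1]#[C:6]C1OCCO1`, which bears N1 and C6. What follows is electronic energy at ωB97X-D/def2-TZVP on geometries from B3LYP-D3(BJ)/def2-SVP in the gas phase wherever nothing else is named, with each barrier counted from the separated molecules. Partner A has the HOMO of partner A at -6.5 eV at B3LYP-D3(BJ)/def2-SVP and the LUMO of partner A at -1.3 eV at B3LYP-D3(BJ)/def2-SVP. Partner B has the HOMO of partner B at -8.1 eV at B3LYP-D3(BJ)/def2-SVP and the LUMO of partner B at 0.2 eV at B3LYP-D3(BJ)/def2-SVP.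

Which pairing of a filled orbital with an empty one lies closer? Here the calculation is plain: the gap from the HOMO of partner A to the LUMO of partner B at B3LYP-D3(BJ)/def2-SVP, 6.7 eV, and the gap from the HOMO of partner B to the LUMO of partner A at B3LYP-D3(BJ)/def2-SVP, 6.8 eV, are about the same.

What do the structures ask for? In partner A, C8 carries the ester group and is triple-bonded to N4, which bears a formal positive charge. N4 is joined to N5, which bears the methyl group and a formal negative charge. In partner B, C6 is triple-bonded to N1 and carries a saturated ring of five atoms with two oxygens. C8 must meet N1, and N5 must meet C6. C8-N1 and N5-C6 form, closing a ring of C8, N4, N5, C6 and N1. No bond is drawn as breaking.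

How long are the new bonds at the saddle point? Bond orders are Wiberg bond orders in the IAO basis and charges are IAO charges, at B3LYP-D3(BJ)/def2-SVP. The optimised structure has lengths of 2.19 Å for C8-N1 and 2.27 Å for N5-C6 at the transition state. Next to those stand C8-N1 measuring 1.36 Å at the product end of the path and N5-C6 measuring 1.36 Å.

Has one new bond come further than the other? The same structure carries C8-N1 with a bond order of 0.24 at the transition state and N5-C6 with a bond order of 0.20. C8-N1 and N5-C6 are about equally far along at the transition state.

Where on the path does this point lie? The two forming bonds have made 17% of their change in bond order on average at the transition state, and the saddle point is early. Along the path the bonds change in one stage.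

What remains of the bonds already present between the reacting atoms? The computed structure has C8-N4 with a bond order of 2.00 at the transition state, N1-C6 with a bond order of 2.66 and N4-N5 with a bond order of 1.48.

Which partner gives electrons on the way to this structure? Partner A has given up 0.04 e of charge at the transition state, and partner B has taken up 0.04 e of charge at the transition state.

What does it cost to bend each partner into this shape? The electronic distortion energy of partner B at B3LYP-D3(BJ)/def2-SVP in the gas phase, 2.8 kcal/mol, is smaller than that of partner A, 13.3 kcal/mol. The pair, once bent, has an electronic interaction energy of -13.5 kcal/mol between the two distorted partners at the transition state at B3LYP-D3(BJ)/def2-SVP in the gas phase.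

How high is the barrier? The climb comes out as a barrier in electronic energy above the separated molecules at ωB97X-D/def2-TZVP//B3LYP-D3(BJ)/def2-SVP in the gas phase that comes to 9.8 kcal/mol.

Where does the step end? It closes with a -87.3 kcal/mol reaction energy in electronic energy between the separate, relaxed molecules of the two sides at ωB97X-D/def2-TZVP//B3LYP-D3(BJ)/def2-SVP in the gas phase.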